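A: Start with the ring as drawn, `[O:3]=[C:6]1[O:7][C:5](C(F)(F)F)=[C:9]([N+](=O)[O-])[C:10]1=[O:8]` for the nitro member and `CC[C:9]1=[C:5](C(F)(F)F)[O:7][C:6](=[O:3])[C:10]1=[O:8]` for the ethyl member. It has five ring atoms: C5, O7, C6, C10 and C9. C5 carries a trifluoromethyl group and is double-bonded to C9. C6 and C10 are both carbonyl carbons, with O3 on C6 and O8 on C10.

B: And the one change?

A: The group on C9: nitro in one member, ethyl in the other. Everything else is identical.

B: Which bonds break?

A: Two, O7-C6 and C6-C10, and both belong to C6. The step for the nitro member is `O=[N+]([O-])[C:9]1=[C:5](C(F)(F)F)[O:7][C:6](=[O:3])[C:10]1=[O:8]>>[O+:3]#[C-:6].O=[N+]([O-])[C:9]([C:5](C(F)(F)F)=[O:7])=[C:10]=[O:8]`. C6 leaves with O3 as carbon monoxide, and what remains is an open chain with a ketene at C10 and a ketone at C5.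

B: The varied group then sits on neither breaking bond.

A: Correct. C9 is bonded to C10, one end of C6-C10. It is also bonded to C5, which carries O7.

B: What would one expect from the structures alone?

A: The forecaster reasoned that negative character would build up at C9 as the ketene forms. The forecaster argued that a nitro group should accept that charge and stabilize both the transition state and the ketene. The forecaster thought an ethyl group would slightly disfavour the same build-up. The forecaster also reasoned that a nitro group would weaken the donation of O7 into the carbonyl at C6, and that O7-C6 would then break more easily. It expected the nitro member to have the lower barrier, and it guessed the size of the gap as well. The level is ωB97M-V/def2-TZVP//B3LYP-D3(BJ)/def2-SVP in the gas phase and the energies are given in electronic energy, unless something else is named; a barrier is counted from the reactant at its lowest located minimum. As to the direction, the blind forecast that the nitro member would have the lower barrier holds: the barrier in electronic energy above the reactant at its lowest located minimum at ωB97M-V/def2-TZVP//B3LYP-D3(BJ)/def2-SVP in the gas phase for the nitro member, 22.1 kcal/mol, is lower than that for the ethyl member, 28.5 kcal/mol. The blind forecast of 3.0 kcal/mol for the gap by which the nitro member would lie below the other, both barriers taken in electronic energy above the reactant at its lowest located minimum at ωB97M-V/def2-TZVP//B3LYP-D3(BJ)/def2-SVP in the gas phase, came out 3.4 kcal/mol too small.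

B: Put as one difference between the members?

A: The barrier in electronic energy above the reactant at its lowest located minimum at ωB97M-V/def2-TZVP//B3LYP-D3(BJ)/def2-SVP in the gas phase of the nitro member lies 6.4 kcal/mol below that of the ethyl member.

B: Now the two transition states. How do we judge the progress of each bond?

A: By bond order is meant the Wiberg bond order in the IAO basis, at B3LYP-D3(BJ)/def2-SVP. Within the nitro member, O7-C6 is further along than C6-C10 at the transition state of the nitro member. For the other member, O7-C6 is further along than C6-C10 at the transition state of the ethyl member.

B: Set the two breaking bonds side by side across the pair, by distance and by share of change.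

A: The two members are about the same in the O7-C6 distance, the C6-C10 distance, the share of its change in bond order that O7-C6 has made and the share of its change in bond order that C6-C10 has made, all at the transition state.

B: Where does the saddle point lie on the path?

A: The transition state is late in both members.

B: And where does the step end?

A: The reaction energy in electronic energy between the separate, relaxed molecules of the two sides at ωB97M-V/def2-TZVP//B3LYP-D3(BJ)/def2-SVP in the gas phase for the ethyl member, 11.7 kcal/mol, is higher than that for the nitro member, 6.5 kcal/mol.

B: What about the barriers from the method that supplied the geometries?

A: There, the barrier in electronic energy above the reactant at its lowest located minimum at B3LYP-D3(BJ)/def2-SVP in the gas phase for the ethyl member, 28.4 kcal/mol, is higher than that for the nitro member, 22.5 kcal/mol.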